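`C[CH:5]=[C:9]=O.N#Cc1cccc([CH:7]=[O:3])c1`

You asked: what happens to the barrier of this ring closure when the group on C5 of the ketene is changed from methyl to a halogen?

Let us begin with the drawing, and take it slowly. Here is the methyl member as a reaction: `C[CH:5]=[C:9]=O.N#Cc1cccc([CH:7]=[O:3])c1>>C[C@H:5]1[C:9](=O)[O:3][C@H:7]1c1cccc(C#N)c1`. On C5 sit a hydrogen and the methyl group, and C5 is double-bonded to C9, which also carries the ketene oxygen. Its partner is an aldehyde. C7 is the aldehyde carbon, and it bears O3 by a double bond, a hydrogen and a benzene ring. That ring has a cyano group meta to C7.

The other three members keep this aldehyde, `N#Cc1cccc(C=O)c1`, and change only the ketene. The chloro member starts from `O=[C:9]=[CH:5]Cl`, the fluoro member from `O=[C:9]=[CH:5]F` and the bromo member from `O=[C:9]=[CH:5]Br`. The varied group therefore sits directly on a reacting atom, C5, right next to C9. The cyano group stays the same in every member, out on the benzene ring.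

Now read off which bonds must change. In all four members C5-C7 forms and C9-O3 forms. C5-C9 drops to a single bond, and C7-O3 drops to a single bond. The methyl product, `C[C@H:5]1[C:9](=O)[O:3][C@H:7]1c1cccc(C#N)c1`, shows the result. Each product holds a ring of four atoms, made of two carbons bearing hydrogen, a carbonyl carbon and an oxygen. In the ring, O3 links C7 to C9, and C5 links C7 to C9 from the other side. The varied group stays outside the ring, on C5.

As drawn, the members fall into two groups. Three bear a halogen on C5, namely fluoro, chloro and bromo. One bears a carbon group, the methyl member.

From the drawings alone, the forecaster reasoned that the ranking would come down to the group on C5. It reasoned that two things would count: how well that group would support a carbanion-like C5 in the transition state, and how much it would stabilize the ketene beforehand. The forecaster thought that methyl would do the wrong thing on both counts. It argued that a methyl group would donate electron density, that the central carbon would become less electrophilic, and that charge at C5 would be destabilized. The forecaster expected that the methyl member would have the highest barrier.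

The forecaster reasoned that the halogens would all pull electron density inductively and would stabilize the developing charge at C5. The forecaster argued that fluorine would be the strongest inductive acceptor, but that its lone pairs would push back into the ketene and largely cancel that benefit. The forecaster judged that chlorine and bromine would be much poorer at this back-donation, and that their diffuse lone pairs would accommodate an adjacent negative charge well. It thought that chlorine would keep a somewhat stronger pull than bromine. The forecaster expected that the barriers would rise from the chloro member to the bromo member, then the fluoro member, then the methyl member.

Now to the calculation itself. What follows is electronic energy at ωB97M-V/def2-TZVP on geometries from B3LYP-D3(BJ)/def2-SVP in the gas phase wherever nothing else is named, with each barrier counted from the separated molecules.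

Here are the barriers themselves. The blind forecast that the barriers would rise in the order the chloro member, the bromo member, the fluoro member and the methyl member does not hold: in rising order of the barrier in electronic energy above the separated molecules at ωB97M-V/def2-TZVP//B3LYP-D3(BJ)/def2-SVP in the gas phase: the fluoro member, 13.1 kcal/mol; the chloro member, 18.8 kcal/mol; the bromo member, 20.4 kcal/mol; the methyl member, 24.0 kcal/mol. Across the series the calculation finds a range of 10.9 kcal/mol between the lowest and the highest value of the barrier in electronic energy above the separated molecules at ωB97M-V/def2-TZVP//B3LYP-D3(BJ)/def2-SVP in the gas phase in the series.

The first quantity to set beside these barriers is the energy of the whole reaction. In the calculation, in rising order of the reaction energy in electronic energy between the separate, relaxed molecules of the two sides at ωB97M-V/def2-TZVP//B3LYP-D3(BJ)/def2-SVP in the gas phase: the fluoro member, -41.3 kcal/mol; the chloro member, -34.6 kcal/mol; the bromo member, -33.2 kcal/mol, and the methyl member, -32.3 kcal/mol, about the same.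

Does the reaction energy go along with the barrier here?

Among the four members, in every pair that differs in both, the lower barrier in electronic energy above the separated molecules at ωB97M-V/def2-TZVP//B3LYP-D3(BJ)/def2-SVP in the gas phase goes with the lower reaction energy between the separate, relaxed molecules of the two sides; in one further pair the barrier differs though the reaction energy does not.

Next comes the transition state itself, described by lengths and bond orders. By bond order is meant the Wiberg bond order in the IAO basis, at B3LYP-D3(BJ)/def2-SVP. The transition state is early in all four members.

Look at C9-O3 to begin with. In the computed structures, in rising order of the length of C9-O3 at the transition state: the bromo member, 1.71 Å, and the methyl member, 1.71 Å, and the chloro member, 1.72 Å, about the same; the fluoro member, 1.79 Å. For the same bond, in rising order of the share of its change in bond order that C9-O3 has made at the transition state: the fluoro member, 40%; the chloro member, 46%, and the bromo member, 47%, and the methyl member, 48%, about the same.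

Now turn to the other new bond. For C5-C7 the optimised structures have a C5-C7 distance of 2.45 Å at the transition state of the methyl member and a C5-C7 distance of 2.46 Å at the transition state of the chloro member. The remaining two structures show a C5-C7 distance of 2.46 Å at the transition state of the fluoro member and a C5-C7 distance of 2.44 Å at the transition state of the bromo member.

Bond orders give the second view of this bond. C5-C7 has covered 26% of the way to its product bond order at the transition state of the methyl member, and C5-C7 has covered 23% of the way to its product bond order at the transition state of the chloro member. In the remaining two, C5-C7 has covered 21% of the way to its product bond order at the transition state of the fluoro member, and C5-C7 has covered 23% of the way to its product bond order at the transition state of the bromo member.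

Finally, set the two new bonds side by side in the methyl member. C9-O3 is further along than C5-C7 at the transition state of the methyl member. The chloro and bromo members come next. At the transition state of the chloro member, C9-O3 is further along than C5-C7, and at the transition state of the bromo member, C9-O3 is further along than C5-C7.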